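Take the reaction as drawn: `CC(C)[C:7]#[N+:6][N-:8][C:5](C)=[C:9](C)[CH3:3]>>CC(C)/[CH:7]=[N:6]/[N:8]=[C:5](/C)[C:9](C)=[CH2:3]`. Start with what sits on the reacting atoms. C7, the nitrile carbon, carries an isopropyl group and is tied by a triple bond to N6, which bears the plus charge. N8, next along the chain, bears the minus charge and links to C5. C5 carries a methyl group and is double-bonded to C9. C9 carries two methyl groups of its own reckoning, in that one is plain and the other is C3, the carbon that holds H3.

Now read across the arrow. H3-C3 breaks and H3-C7 forms, so the hydrogen travels from one end of the chain to the other. C3-C9 rises to a double bond, C5-N8 rises to a double bond, and C9-C5 drops to a single bond. N6-C7, triple in the reactant, is double in the product.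

As drawn, from left to right, this step is a [1,6] shift of hydrogen from a methyl group, cis to the dipole on the far carbon of the vinyl group, to the nitrile carbon of an N-vinyl nitrile imine, giving an azine. This shift is one of two rival steps of this nitrile imine, and this calculation does not show it to beat the other, ring closure to a 4H-pyrazole.

A chemist planning around this step wants to know three things. How high is the barrier? From which point is it counted? How far does the answer move with the level of theory?

Unless the sentence names something else, read every energy as electronic energy at ωB97M-V/def2-TZVP on geometries from B3LYP-D3(BJ)/def2-SVP in the gas phase and every barrier as measured from the reactant at its lowest located minimum. In the calculation, H3 has to cross a barrier of 24.7 kcal/mol at ωB97M-V/def2-TZVP//B3LYP-D3(BJ)/def2-SVP in the gas phase, in electronic energy, above the reactant at its lowest located minimum.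

The path also has a starting point of its own, and the calculation puts the same saddle point at a barrier of 22.3 kcal/mol at ωB97M-V/def2-TZVP//B3LYP-D3(BJ)/def2-SVP in the gas phase, in electronic energy, above the minimum at the reactant end of the path.

What becomes of the barrier when the structures stay put and only the method changes? On the geometries optimised at B3LYP-D3(BJ)/def2-SVP, the saddle point's and those of the minima on both sides, the barrier in electronic energy above the reactant at its lowest located minimum in the gas phase comes to 23.6 kcal/mol at B3LYP-D3(BJ)/def2-SVP, 25.1 kcal/mol at M06-2X/6-311+G(d,p), 24.4 kcal/mol at ωB97X-D/def2-TZVP and 24.7 kcal/mol at ωB97M-V/def2-TZVP.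

Now compare two of these with the level that supplied the geometries. From B3LYP-D3(BJ)/def2-SVP to M06-2X/6-311+G(d,p)//B3LYP-D3(BJ)/def2-SVP the barrier, counted from the reactant at its lowest located minimum, rises by 1.5 kcal/mol; both barriers are in electronic energy in the gas phase. For the other comparison, from B3LYP-D3(BJ)/def2-SVP to ωB97X-D/def2-TZVP//B3LYP-D3(BJ)/def2-SVP the barrier, counted from the reactant at its lowest located minimum, moves by 0.8 kcal/mol: the two values count as about the same; both barriers are in electronic energy in the gas phase.

That leaves where the step leads. The step carries a -24.2 kcal/mol reaction energy at B3LYP-D3(BJ)/def2-SVP in the gas phase, in electronic energy, between the minima at the two ends of the path. The path closes with a -30.3 kcal/mol reaction energy at ωB97M-V/def2-TZVP//B3LYP-D3(BJ)/def2-SVP in the gas phase, in electronic energy, between the minima at the two ends of the path.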